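I start at the reactant end of the path, with the two molecules apart on the page. The reaction as drawn is `FC(F)[C:3]#[N+:5][S-:6].C[C:7](C)=[CH:9]OC(F)(F)F>>C[C:7]1(C)[C:3](C(F)F)=[N:5][S:6][C@@H:9]1OC(F)(F)F`. I read the left molecule atom by atom. C3 carries the difluoromethyl group and is triple-bonded to N5. N5 bears a positive formal charge and is joined to S6. S6 bears a negative formal charge. Now the right molecule. C7 carries two methyl groups. C9 carries one hydrogen and the trifluoromethoxy group. C7-C9 is a double bond as drawn. The step drawn here, read from left to right, is a 1,3-dipolar cycloaddition of a nitrile sulfide to an alkene.

Now I compare the two sides of the arrow. Two bonds form: C3-C7 and S6-C9. C3-N5 is triple on the left and double on the right. C7-C9 drops to a single bond. The formal charges are gone on the right. The product as drawn holds a five-membered ring. I walk round it: C7, C3, N5, S6, C9, and back to C7. C7 keeps its two methyl groups. C9 keeps its trifluoromethoxy group. That settles the bookkeeping. Next I fix what the numbers will mean. What follows is electronic energy at B3LYP-D3(BJ)/def2-SVP in the gas phase wherever nothing else is named, with each barrier counted from the complex of the two partners. The bond orders are of Wiberg's kind, in the IAO basis.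

I look at the pair C3 and C7, and at the pair S6 and C9. At 1% of the stretch of the path in which the bonds change the electronic energy at B3LYP-D3(BJ)/def2-SVP in the gas phase is 9.2 kcal/mol above the complex of the two partners, with C3-C7 at 2.63 Å (bond order 0.05), S6-C9 at 3.05 Å (0.05).

Where does the transition state lie? The transition state lies at 25% of the stretch of the path in which the bonds change, and judged by how far the bond changes have come, the transition state is early.

How high is the climb to it? The climb comes out as a barrier in electronic energy above the complex of the two partners at B3LYP-D3(BJ)/def2-SVP in the gas phase that comes to 13.8 kcal/mol. Right beside it I set a barrier in electronic energy above the complex of the two partners at ωB97M-V/def2-TZVP//B3LYP-D3(BJ)/def2-SVP in the gas phase that comes to 16.7 kcal/mol.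

How many stages does the path have? The path runs in one stage.

And do C3-C7 and S6-C9 change together or one after the other? C3-C7 is half changed at 37% of the stretch of the path in which the bonds change, and S6-C9 is half changed at 46% of that stretch.

Now I turn to C3-C7 and S6-C9 once more, at the close of the stretch. At 100% of the stretch of the path in which the bonds change the electronic energy at B3LYP-D3(BJ)/def2-SVP in the gas phase is 31.7 kcal/mol below the complex of the two partners, with C3-C7 at 1.54 Å (bond order 0.95), S6-C9 at 2.06 Å (0.87). At 100% of that stretch the path is not yet at its end: the energy there lies 8.6 kcal/mol above the minimum at the product end of the path. The step has a reaction energy in electronic energy between the minima at the two ends of the path at B3LYP-D3(BJ)/def2-SVP in the gas phase that comes to -40.3 kcal/mol. On the same geometries the more reliable ωB97M-V/def2-TZVP gives this step a reaction energy of -52.4 kcal/mol.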